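`CO[Si](OC)(OC)[C@:7]1(C)[CH:4]=[CH:6][CH2:8]1>>CO[Si](OC)(OC)/[C:7](C)=[CH:4]\[CH:6]=[CH2:8]`

`C[C@@:7]1(c2cccc([N+](=O)[O-])c2)[CH:4]=[CH:6][CH2:8]1>>C/[C:7](c1cccc([N+](=O)[O-])c1)=[CH:4]/[CH:6]=[CH2:8]`

The two reactions drawn here belong to one class: read from left to right, each is an electrocyclic ring opening of a cyclobutene.

One group separates the two structures: the substituent on C7 is a trimethoxysilyl group in the trimethoxysilyl member and a 3-nitrophenyl group in the 3-nitrophenyl member. Each starting molecule is a cyclobutene, a four-membered carbon ring made of C7, C4, C6 and C8, with a double bond between C4 and C6. C8 is a methylene carbon. C7 carries no hydrogen; it holds a methyl group and the varied group. In the trimethoxysilyl member, C7 is bonded directly to a silicon atom bearing three methoxy groups. In the 3-nitrophenyl member, C7 is bonded directly to a benzene ring, with the nitro group meta to that attachment. In both reactions, C7-C8 breaks and the ring opens. In the same step, C4-C6 drops to a single bond, and C7-C4 and C6-C8 each rise to a double bond. The varied group therefore stands directly on C7, one end of the bond that breaks. Each product is an open-chain diene with C8 as its terminal methylene carbon and with the methyl and varied groups on C7 at the other end.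

The barriers are told in electronic energy, all of them at B3LYP-D3(BJ)/def2-SVP; for either member a barrier is the height above the reactant at its lowest located minimum; the geometries come from the gas phase for both media; a gap is called only where it is larger than 1.0 kcal/mol.

In the gas phase, the trimethoxysilyl member has a barrier of 27.5 kcal/mol and the 3-nitrophenyl member one of 32.7 kcal/mol, a gap of 5.2 kcal/mol with the trimethoxysilyl member as the lower.

In a conductor-like polarizable continuum model of acetonitrile the calculation gives 27.3 kcal/mol for the trimethoxysilyl member and 32.3 kcal/mol for the 3-nitrophenyl member, a gap of 5.0 kcal/mol with the trimethoxysilyl member as the lower.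

With the change of medium the trimethoxysilyl member's barrier moves by -0.2 kcal/mol and the 3-nitrophenyl member's by -0.4 kcal/mol: the gap (the 3-nitrophenyl member's barrier less the trimethoxysilyl member's) goes from +5.2 kcal/mol to +5.0 kcal/mol and so moves by 0.2 kcal/mol.

For the 177 pairs counted in this class, which 120 reactions make up, the median size of a barrier's move is 0.2 kcal/mol, that of a gap's move 0.2 kcal/mol; 0.4 kcal/mol or less holds for eight of ten gaps; the order that is called in the gas phase, in 110 pairs, stands in the conductor-like model of acetonitrile in 108, is turned round in none and is too close to call in 2; this pair is among those counted.

With a further pair of the class in view, the gap in the conductor-like model of acetonitrile is estimated as the gap in the gas phase, plus or minus 0.4 kcal/mol in eight cases of ten; a single barrier moves no further here than a gap: 0.2 kcal/mol in the median against 0.2 kcal/mol; what is counted is how the change of medium carries through a pair, not the error of the continuum model.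

For this pair the gap's move is 0.2 kcal/mol: within the 0.4 kcal/mol of eight in ten; the pair's order holds: the trimethoxysilyl member has the lower barrier in the gas phase and in the conductor-like model of acetonitrile.

How often such an estimate holds was counted on some computed cases of the class; for further cases it may hold less often.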